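How high is the barrier for `C/[CH:3]=[CH:4]/[CH:2]=[CH2:9].CC[C:1]#[C:5]C(=O)OC>>CC[C:1]1=[C:5](C(=O)OC)[CH2:9][CH:2]=[CH:4][C@H:3]1C`, and how much does that number depend on the level of theory?

Start with the bonds. C9-C5 and C3-C1 are the two that form, and none breaks outright. C9-C2 and C4-C3 each drop to a single bond, C2-C4 rises to a double bond, and the triple bond C5-C1 becomes a double bond. C1 carries the ethyl group, C5 the ester group and C3 the methyl group, while C9 is the methylene end of the chain. The product holds a six-membered carbon ring with double bonds at C5-C1 and C2-C4. At the saddle point, the reacting atoms form a ring of six atoms.

The step drawn here, read from left to right, is a Diels-Alder reaction with an alkyne as the dienophile. Turning an acyl group about its bond to the alkyne carbon can give more than one saddle point, and only one of them is given here, so its barrier is not shown to be the lowest; in a check of twelve reactions of ester and ketone alkynes (b3lyp-d3bj with def2-svp, three starts each, one group turned) two or three were found, the next about as high as the lowest on ten.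

The saddle point and the minima on both sides were optimised at B3LYP-D3(BJ)/def2-SVP, and every other level here is a single point on those geometries. How high does the saddle point stand, what is the reaction energy, and how far do these numbers differ from level to level?

The setting, unless another is named: electronic energy, B3LYP-D3(BJ)/def2-SVP, the gas phase, with a barrier measured from the separated molecules. Begin with the geometry's own level, where the calculation gives a barrier of 16.2 kcal/mol above the separated molecules, in electronic energy at B3LYP-D3(BJ)/def2-SVP in the gas phase. For the whole step it arrives at a -64.0 kcal/mol reaction energy between the separate, relaxed molecules of the two sides, in electronic energy at B3LYP-D3(BJ)/def2-SVP in the gas phase.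

Now the functional stays and the basis set changes. This single point yields a barrier of 15.5 kcal/mol above the separated molecules, in electronic energy at B3LYP-D3(BJ)/6-31G(d)//B3LYP-D3(BJ)/def2-SVP in the gas phase. The step as a whole carries a -64.0 kcal/mol reaction energy between the separate, relaxed molecules of the two sides, in electronic energy at B3LYP-D3(BJ)/6-31G(d)//B3LYP-D3(BJ)/def2-SVP in the gas phase. From B3LYP-D3(BJ)/def2-SVP to B3LYP-D3(BJ)/6-31G(d)//B3LYP-D3(BJ)/def2-SVP the barrier, counted from the separated molecules, moves by 0.7 kcal/mol: the two values count as about the same; both barriers are in electronic energy in the gas phase.

Two other levels change both the functional and the basis set. What does the first of them give? Its single point comes to a barrier of 22.0 kcal/mol above the separated molecules, in electronic energy at ωB97M-V/def2-TZVP//B3LYP-D3(BJ)/def2-SVP in the gas phase. For the whole step there is a -62.5 kcal/mol reaction energy between the separate, relaxed molecules of the two sides, in electronic energy at ωB97M-V/def2-TZVP//B3LYP-D3(BJ)/def2-SVP in the gas phase. From B3LYP-D3(BJ)/def2-SVP to ωB97M-V/def2-TZVP//B3LYP-D3(BJ)/def2-SVP the barrier, counted from the separated molecules, rises by 5.8 kcal/mol; both barriers are in electronic energy in the gas phase.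

And the last one? Its single point returns a barrier of 22.3 kcal/mol above the separated molecules, in electronic energy at ωB97X-D/6-311+G(d,p)//B3LYP-D3(BJ)/def2-SVP in the gas phase. The step as a whole comes out with a -63.2 kcal/mol reaction energy between the separate, relaxed molecules of the two sides, in electronic energy at ωB97X-D/6-311+G(d,p)//B3LYP-D3(BJ)/def2-SVP in the gas phase. From B3LYP-D3(BJ)/def2-SVP to ωB97X-D/6-311+G(d,p)//B3LYP-D3(BJ)/def2-SVP the barrier, counted from the separated molecules, rises by 6.1 kcal/mol; both barriers are in electronic energy in the gas phase.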